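Start with what is on the page. `[CH2:8]=[C:5]1CC[C:4]1=[CH2:1]` is a four-membered ring with a methylene end on each of two neighbouring ring carbons: C1 hangs on C4, and C8 hangs on C5. `[O:9]=[CH:2]CC1OCCO1` is an aldehyde: C2 carries O9 and one hydrogen, and its other neighbour is a methylene group that leads to a five-membered cyclic acetal. Nothing else sits next to the carbonyl. Drawn out, the step is `C1C[C:4](=[CH2:1])[C:5]1=[CH2:8].C1COC(C[CH:2]=[O:9])O1>>C1COC(C[C@H:2]2[CH2:8][C:5]3=[C:4](CC3)[CH2:1][O:9]2)O1`.

The step drawn here, read from left to right, is a hetero-Diels-Alder reaction of a diene with a heterodienophile.

Reading across the arrow, C8-C2 forms and C1-O9 forms, and a six-membered ring containing O9 closes. C5-C4 rises to a double bond, while C8-C5, C4-C1 and C2-O9 each drop to a single bond. The four-membered ring stays in the product.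

The forecaster judged the aldehyde unactivated, since the methylene group on C2 could neither withdraw strongly nor conjugate with the carbonyl. It reasoned that a carbonyl with no Lewis acid would be a weak partner for the diene. The forecaster expected the barrier to land in the upper range for thermal cycloadditions. On the energy of the whole step, the forecaster reasoned that trading two pi bonds for two sigma bonds would pay. It expected the strong carbonyl pi bond and a double bond locked inside the small ring to temper that gain. The forecaster concluded that the step would run solidly downhill.

Now the climb itself. Energies are given in electronic energy at ωB97M-V/def2-TZVP//B3LYP-D3(BJ)/def2-SVP in the gas phase and a barrier is counted from the separated molecules, unless something else is named. For this saddle point the calculation gives a 24.7 kcal/mol barrier above the separated molecules, in electronic energy at ωB97M-V/def2-TZVP//B3LYP-D3(BJ)/def2-SVP in the gas phase. The blind forecast of 27.0 kcal/mol for the barrier in electronic energy above the separated molecules at ωB97M-V/def2-TZVP//B3LYP-D3(BJ)/def2-SVP in the gas phase was 2.3 kcal/mol too high.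

A chemist may also ask where the count should begin. Start it at the complex, and the same saddle point stands at a 28.8 kcal/mol barrier above the complex of the two partners, in electronic energy at ωB97M-V/def2-TZVP//B3LYP-D3(BJ)/def2-SVP in the gas phase. How far apart do the two starting points lie? Counted from the complex of the two partners the barrier in electronic energy at B3LYP-D3(BJ)/def2-SVP in the gas phase is 7.2 kcal/mol higher than counted from the separated molecules. One caution: in a basis of this size each partner borrows the other's basis functions once the two are close, which lowers the complex and the transition state by a few kcal/mol against the separated molecules (basis-set superposition).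

Next, keep the geometries as they are and swap only the method used for the energy. On the geometries optimised at B3LYP-D3(BJ)/def2-SVP, the saddle point's and those of the minima on both sides, the barrier in electronic energy above the separated molecules in the gas phase comes to 17.5 kcal/mol at B3LYP-D3(BJ)/def2-SVP, 17.3 kcal/mol at B3LYP-D3(BJ)/6-31G(d), 15.4 kcal/mol at PBE0-D3(BJ)/def2-SVP, 19.5 kcal/mol at PBE0-D3(BJ)/def2-TZVP and 24.7 kcal/mol at ωB97M-V/def2-TZVP. One comparison touches only the basis set: in electronic energy in the gas phase, the change from B3LYP-D3(BJ)/def2-SVP to B3LYP-D3(BJ)/6-31G(d)//B3LYP-D3(BJ)/def2-SVP moves the barrier, counted from the separated molecules, by 0.2 kcal/mol: the two values count as about the same. A second swaps the functional: in electronic energy in the gas phase, the change from B3LYP-D3(BJ)/def2-SVP to PBE0-D3(BJ)/def2-SVP//B3LYP-D3(BJ)/def2-SVP lowers the barrier, counted from the separated molecules, by 2.1 kcal/mol. The third swaps both: in electronic energy in the gas phase, the change from B3LYP-D3(BJ)/def2-SVP to PBE0-D3(BJ)/def2-TZVP//B3LYP-D3(BJ)/def2-SVP raises the barrier, counted from the separated molecules, by 2.0 kcal/mol.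

Solvent comes last, with two continuum treatments for each of two liquids. For the first liquid, the barrier, counted from the separated molecules, rises by 2.6 kcal/mol on the way from the gas phase into a conductor-like polarizable continuum model of acetonitrile, at B3LYP-D3(BJ)/def2-SVP, in electronic energy. The second treatment of that liquid adds this: the barrier, counted from the separated molecules, rises by 2.4 kcal/mol on the way from the gas phase into the SMD (solvation model based on density) continuum model of acetonitrile, at B3LYP-D3(BJ)/def2-SVP, in electronic energy. For the other liquid, the barrier, counted from the separated molecules, rises by 1.5 kcal/mol on the way from the gas phase into a conductor-like polarizable continuum model of toluene, at B3LYP-D3(BJ)/def2-SVP, in electronic energy. Its second treatment agrees on the direction: the barrier, counted from the separated molecules, rises by 1.4 kcal/mol on the way from the gas phase into the SMD (solvation model based on density) continuum model of toluene, at B3LYP-D3(BJ)/def2-SVP, in electronic energy.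

Where does the step lead? The path ends with a reaction energy of -19.7 kcal/mol between the minima at the two ends of the path, in electronic energy at ωB97M-V/def2-TZVP//B3LYP-D3(BJ)/def2-SVP in the gas phase. The geometry method itself gives a reaction energy of -16.0 kcal/mol between the minima at the two ends of the path, in electronic energy at B3LYP-D3(BJ)/def2-SVP in the gas phase. The two sides stand at a reaction energy of -24.9 kcal/mol between the separate, relaxed molecules of the two sides, in electronic energy at ωB97M-V/def2-TZVP//B3LYP-D3(BJ)/def2-SVP in the gas phase. The blind forecast of -24.0 kcal/mol for the reaction energy in electronic energy between the separate, relaxed molecules of the two sides at ωB97M-V/def2-TZVP//B3LYP-D3(BJ)/def2-SVP in the gas phase was 0.9 kcal/mol too high, which counts as a hit.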